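Two methyl groups on boron and an isobutyl group on an alkene carbon are what the drawn structures place at the reacting atoms: `CC(C)C/[CH:6]=[CH:3]\[CH2:8][B:9](C)C>>CC(C)C[C@H:6]([B:9](C)C)[CH:3]=[CH2:8]`. The step drawn here, read from left to right, is a 1,3-borotropic shift of an allylboron compound.

The reactant, `C[B:9](C)[CH2:8]/[CH:3]=[CH:6]\CC(C)C`, is an open chain with one carbon-carbon double bond, between C3 and C6, drawn cis. C6 carries one hydrogen and the isobutyl group, joined through that group's methylene carbon. C3 carries one hydrogen and is bonded to C8, a methylene carbon. C8 in turn is bonded to B9, and B9 is three-coordinate as drawn, with C8 and the two methyl groups as its neighbours. Boron has no fourth substituent on either side of the arrow, and neither structure carries a formal charge. Four atoms take part in the bond changes: B9, C8, C3 and C6. The two methyl groups on B9 and the isobutyl group on C6 stay attached as drawn, and no hydrogen changes its carbon. The B9-C8 bond breaks. The B9-C6 bond forms in the same step. C8-C3 rises to a double bond, and C3-C6 drops to a single bond. In the product, `[CH2:8]=[CH:3][C@H:6](CC(C)C)[B:9](C)C`, what is new is the terminal vinyl group made of C3 and C8, with C8 as its methylene end, and C6 as a stereocentre bearing B9, that vinyl group through C3, the isobutyl group and one hydrogen.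

Counted from the reactant at its lowest located minimum: electronic energies, gas phase, geometries from B3LYP-D3(BJ)/def2-SVP throughout. Between B3LYP-D3(BJ)/def2-SVP and ωB97M-V/def2-TZVP this step's barrier moves by -2.7 kcal/mol: from 17.1 kcal/mol to 14.4 kcal/mol. Among the 131 steps of its class computed alike the median move is -1.6 kcal/mol; between -2.9 kcal/mol and -0.5 kcal/mol lie eight of ten: this step lies inside that span. What to allow for on a next step of this class computed alike: 1.3 kcal/mol around the barrier at B3LYP-D3(BJ)/def2-SVP with the class's median added, as in eight of ten or more of these steps. This step's own sum, 15.5 kcal/mol, misses its barrier at ωB97M-V/def2-TZVP by 1.1 kcal/mol: within the allowance; without the median added the miss is 2.7 kcal/mol; this step is itself among the 131 steps counted.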